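`CO[C@H:6]1[CH2:9][C:4](c2ccccc2)=[N:3]1`

C9-C6 breaks. C9-C4 rises to a double bond, N3-C6 rises to a double bond, and C4-N3 drops to a single bond. That is the whole list: one bond goes, three change their order, and nothing new links two atoms that were apart. The starting structure, `CO[C@H]1CC(c2ccccc2)=N1`, is a four-membered ring with one double bond in it. Reading the labels off `CO[C@H:6]1[CH2:9][C:4](c2ccccc2)=[N:3]1`: C6 carries the methoxy group and a hydrogen, C9 is the ring methylene, and C4 carries the phenyl group and is double-bonded to N3. With C9-C6 broken the ring is open, and the chain runs C9, C4, N3, C6: a methylene end, then the carbon with the phenyl group, then nitrogen, then the carbon with the methoxy group.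

Here the road forks. Both paths start from this one reactant and change the same four bonds. They differ in the product, in how the N3-C6 double bond of the open chain carries its substituents. The Z-imidate path is `CO[C@H:6]1[CH2:9][C:4](c2ccccc2)=[N:3]1>>CO/[CH:6]=[N:3]\[C:4](c1ccccc1)=[CH2:9]`: in `[CH2:9]=[C:4](/[N:3]=[CH:6]\OC)c1ccccc1` the methoxy group on C6 and the C4 end on N3 stand on the same side of N3-C6. The E-imidate path is `CO[C@H:6]1[CH2:9][C:4](c2ccccc2)=[N:3]1>>CO/[CH:6]=[N:3]/[C:4](c1ccccc1)=[CH2:9]`: in `C=C(/N=C/OC)c1ccccc1` those two stand on opposite sides.

Open questions for later me. How far has C9-C6 come at each transition state? What charge do the two ends of that bond carry there? How high is each barrier from the shared reactant? And how do the two products compare in energy?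

A note to self on the bond and atom numbers to come: the charges are IAO charges and the bond orders are of Wiberg's kind, in the IAO basis, at B3LYP-D3(BJ)/def2-SVP. Start with the Z-imidate path: C9-C6 stands at 50% of its change in bond order at the Z-imidate transition state. The methoxy-bearing end of the breaking bond carries a charge of 0.25 e on C6. Now the E-imidate path, with the same bond and the same question: C9-C6 stands at 46% of its change in bond order at the E-imidate transition state. The methoxy-bearing end carries a charge of 0.23 e on C6.

Now the energies, and the ground rules for them: barriers are counted from the reactant at its lowest located minimum; unless something else is named they are given in electronic energy, in the gas phase, at ωB97M-V/def2-TZVP//B3LYP-D3(BJ)/def2-SVP. From the shared reactant up to the two saddle points, going from the E-imidate path to the Z-imidate path raises the barrier in electronic energy above the reactant at its lowest located minimum at ωB97M-V/def2-TZVP//B3LYP-D3(BJ)/def2-SVP in the gas phase by 13.1 kcal/mol, from 25.6 kcal/mol to 38.7 kcal/mol. For the fork as a whole, the E-imidate path is favoured over the Z-imidate path, of the paths computed. For a second look, at the level behind the geometries, the barrier in electronic energy above the reactant at its lowest located minimum at B3LYP-D3(BJ)/def2-SVP in the gas phase on the E-imidate path, 22.4 kcal/mol, is lower than that on the Z-imidate path, 34.5 kcal/mol. What about the far side of each saddle point? The reaction energy in electronic energy between the separate, relaxed molecules of the two sides at ωB97M-V/def2-TZVP//B3LYP-D3(BJ)/def2-SVP in the gas phase on the E-imidate path, -9.2 kcal/mol, is lower than that on the Z-imidate path, -2.4 kcal/mol.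

What sets the two transition states apart? Position along the path comes next: the transition state is central in both paths. Setting the breaking bond side by side, the share of its change in bond order that C9-C6 has made at the E-imidate transition state, 46%, and that at the Z-imidate transition state, 50%, are about the same. The methylene end of that bond is still open in these notes: the charge on C9 at the Z-imidate transition state, -0.44 e, is more negative than that at the E-imidate transition state, -0.40 e. Does the charge on C9 at the transition state go along with the barrier in this pair? In this pair the lower barrier in electronic energy above the reactant at its lowest located minimum at ωB97M-V/def2-TZVP//B3LYP-D3(BJ)/def2-SVP in the gas phase goes with the less negative charge on C9 at the transition state.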